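Question: how high is the barrier for the loss of sulfur dioxide from `N#Cc1cccc(C2=CCS(=O)(=O)C2)c1`, and how far does that barrier differ from level to level when the structures stay the same?

In `N#Cc1cccc([C:9]2=[CH:2][CH2:3][S:7](=O)(=O)[CH2:6]2)c1`, S7 sits in a five-membered ring and carries two oxygens. Its two ring neighbours are the methylene carbons C3 and C6. C3 is bonded to C2 and C6 to C9, and the ring double bond joins C2 and C9. C2 carries a hydrogen; C9 carries the aryl ring, which has a cyano group meta to C9.

Two bonds break, C3-S7 and C6-S7, and `O=S=O` leaves. C3-C2 rises to a double bond, C9-C6 rises to a double bond, and C2-C9 drops to a single bond. The organic product is the diene `[CH2:3]=[CH:2][C:9](=[CH2:6])c1cccc(C#N)c1`, with the aryl ring still on C9.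

What height does the saddle point of this step have, what reaction energy goes with it, and what does each other level give for both? The level is B3LYP-D3(BJ)/def2-SVP in the gas phase and the energies are given in electronic energy, unless something else is named; a barrier is counted from the reactant at its lowest located minimum. The saddle point and the minima on both sides were optimised at B3LYP-D3(BJ)/def2-SVP, and every other level here is a single point on those structures.

The calculation finds a barrier of 19.9 kcal/mol in electronic energy above the reactant at its lowest located minimum at B3LYP-D3(BJ)/def2-SVP in the gas phase. The whole step comes with an 8.5 kcal/mol reaction energy in electronic energy between the separate, relaxed molecules of the two sides at B3LYP-D3(BJ)/def2-SVP in the gas phase.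

The levels are taken by name, beginning with those on the basis set of the optimisation. The first single point yields a barrier of 20.2 kcal/mol in electronic energy above the reactant at its lowest located minimum at B3LYP/def2-SVP//B3LYP-D3(BJ)/def2-SVP in the gas phase. For the whole step it yields a 2.4 kcal/mol reaction energy in electronic energy between the separate, relaxed molecules of the two sides at B3LYP/def2-SVP//B3LYP-D3(BJ)/def2-SVP in the gas phase. How far does that barrier lie from the starting one? In electronic energy in the gas phase, the change from B3LYP-D3(BJ)/def2-SVP to B3LYP/def2-SVP//B3LYP-D3(BJ)/def2-SVP moves the barrier, counted from the reactant at its lowest located minimum, by 0.3 kcal/mol, which counts as about the same.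

A second functional on that same basis set comes next, with a barrier of 27.2 kcal/mol in electronic energy above the reactant at its lowest located minimum at PBE0-D3(BJ)/def2-SVP//B3LYP-D3(BJ)/def2-SVP in the gas phase. Its value for the whole step is a 20.1 kcal/mol reaction energy in electronic energy between the separate, relaxed molecules of the two sides at PBE0-D3(BJ)/def2-SVP//B3LYP-D3(BJ)/def2-SVP in the gas phase. And the shift here? In electronic energy in the gas phase, the change from B3LYP-D3(BJ)/def2-SVP to PBE0-D3(BJ)/def2-SVP//B3LYP-D3(BJ)/def2-SVP raises the barrier, counted from the reactant at its lowest located minimum, by 7.3 kcal/mol.

The two remaining levels stand on other basis sets. One of them has a barrier of 27.7 kcal/mol in electronic energy above the reactant at its lowest located minimum at M06-2X/6-311+G(d,p)//B3LYP-D3(BJ)/def2-SVP in the gas phase, and for the whole step a 13.4 kcal/mol reaction energy in electronic energy between the separate, relaxed molecules of the two sides at M06-2X/6-311+G(d,p)//B3LYP-D3(BJ)/def2-SVP in the gas phase. Its shift is a clause of the same form: in electronic energy in the gas phase, the change from B3LYP-D3(BJ)/def2-SVP to M06-2X/6-311+G(d,p)//B3LYP-D3(BJ)/def2-SVP raises the barrier, counted from the reactant at its lowest located minimum, by 7.8 kcal/mol.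

The last level has a barrier of 33.6 kcal/mol in electronic energy above the reactant at its lowest located minimum at ωB97X-D/def2-TZVP//B3LYP-D3(BJ)/def2-SVP in the gas phase. For the whole step it has a 17.9 kcal/mol reaction energy in electronic energy between the separate, relaxed molecules of the two sides at ωB97X-D/def2-TZVP//B3LYP-D3(BJ)/def2-SVP in the gas phase. What is the shift this time? In electronic energy in the gas phase, the change from B3LYP-D3(BJ)/def2-SVP to ωB97X-D/def2-TZVP//B3LYP-D3(BJ)/def2-SVP raises the barrier, counted from the reactant at its lowest located minimum, by 13.8 kcal/mol.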